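The bonds to make and break stand in `CCC(=O)[C:9]([N:7](C)[CH2:3][CH:4]=[CH2:8])=[CH2:5]>>CCC(=O)/[C:9](=[N:7]\C)[CH2:5][CH2:8][CH:4]=[CH2:3]`: C5-C8 forms, between the methylene end of the vinyl group and the methylene end of the allyl group, and N7-C3 breaks, taking the allyl group off nitrogen. The allyl group moves from nitrogen to carbon and lands by its other end. The starting molecule is a tertiary amine and an enamine with a ketone on it. N7 bears three carbons: a methyl group, C3 of the allyl chain, and the vinyl carbon C9. In that chain C3 is joined to C4, and C4 carries the double bond to C8. C9 holds its double bond to C5 and carries the carbonyl carbon of an ethyl ketone, which puts nitrogen and ketone on the same carbon. C5 and C8 each bear two hydrogens and no other group. The six reacting atoms, C5, C9, N7, C3, C4 and C8, form a ring at the saddle point, chair-shaped. Along the way C9-N7 rises to a double bond and C5-C9 drops to a single bond, while C3-C4 rises to a double bond and C4-C8 drops to a single bond. The product is an imine that bears a new four-carbon chain on C9, with C3 now the methylene end of a terminal double bond.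

The numbers of 30 reactions of our own computing, each, as drawn, a Claisen-type [3,3]-sigmatropic rearrangement of an allyl vinyl or allyl aryl ether, sulfide or amine, stand together on a card (a summary in numbers, counted over reactions of one class) of this reaction's class; they all start from an N-allyl-N-methyl enamine with a group on the vinyl carbon that bears nitrogen; of each the card counts the path that passes through a chair-shaped saddle point and forms the new stereogenic double bond in the (Z) form. At ωB97M-V/def2-TZVP//B3LYP-D3(BJ)/def2-SVP in the gas phase, all energies are electronic; a barrier counts from the minimum at the reactant end of the path. With 34.9 kcal/mol as their median, eight of ten of the card's barriers fall between 32.8 kcal/mol and 39.0 kcal/mol. As an estimate for a member left out, the median of the others has a mean absolute error of 2.3 kcal/mol; for 53% of the members it lies within two kcal/mol. The other members' median gives this reaction 34.8 kcal/mol. This reaction's own calculation finds a barrier of 39.5 kcal/mol. Of the card's barriers eight in ten fill a range, and this one lies over its upper end. By 4.7 kcal/mol the estimate is too low: a miss larger than the card's mean error, 2.3 kcal/mol. At the saddle point, for C5-C8 eight of ten of the card's reactions have 2.08 Å to 2.20 Å, the card estimates 2.17 Å, and the calculation gives 2.12 Å; for N7-C3 eight of ten of the card's reactions have 1.90 Å to 1.97 Å, the card estimates 1.94 Å, and the calculation gives 1.95 Å.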